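Trust first only what the drawings settle. The aldehyde `[O:2]=[CH:1]C1CC1` carries a cyclopropyl group on C1, and O2 is the carbonyl oxygen. It meets one of two dienes: `[CH2:8]=[CH:3][CH:4]=[CH2:9]` in the hydrogen member, `[CH2:9]=[CH:4]/[CH:3]=[CH:8]/C#N` in the cyano member. C8 and C9 are the two ends of the diene. In the hydrogen member C8 is a methylene end, and in the cyano member it bears the cyano group, so the one change sits directly on an atom that gains a bond. C8-C1 forms and C9-O2 forms. C1-O2 drops to a single bond. C3-C4 rises to a double bond. C8-C3 drops to a single bond, and so does C4-C9. The transition state is exo in both members, with a ring of six atoms. What has to be known is what this one group does to the barrier, and the drawing cannot say.

The forecaster reasoned that the barrier would hang on how well C8 passes electron density to the carbonyl carbon C1. The forecaster expected the cyano group to pull density out of the diene at that very carbon, and it thought the match with the aldehyde would get worse. The forecaster concluded that the hydrogen member would have the lower barrier, and it guessed a definite gap between the two.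

Barriers are counted from the separated molecules; unless something else is named they are given in electronic energy, in the gas phase, at ωB97M-V/def2-TZVP//B3LYP-D3(BJ)/def2-SVP. Now the two barriers. The blind forecast that the hydrogen member would have the lower barrier does not hold: the barrier in electronic energy above the separated molecules at ωB97M-V/def2-TZVP//B3LYP-D3(BJ)/def2-SVP in the gas phase for the hydrogen member, 30.1 kcal/mol, is higher than that for the cyano member, 28.2 kcal/mol. How far apart do they stand? By the calculation, the barrier in electronic energy above the separated molecules at ωB97M-V/def2-TZVP//B3LYP-D3(BJ)/def2-SVP in the gas phase of the cyano member lies 1.9 kcal/mol below that of the hydrogen member. A word on the size of the gap: the blind forecast of 3.0 kcal/mol for the gap by which the hydrogen member would lie below the other, both barriers taken in electronic energy above the separated molecules at ωB97M-V/def2-TZVP//B3LYP-D3(BJ)/def2-SVP in the gas phase, came out 4.9 kcal/mol too large. A second look comes from the method that made the geometries: the barrier in electronic energy above the separated molecules at B3LYP-D3(BJ)/def2-SVP in the gas phase for the hydrogen member, 25.4 kcal/mol, is higher than that for the cyano member, 23.6 kcal/mol.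

What do the two transition states look like, bond by bond? By bond order is meant the Wiberg bond order in the IAO basis, at B3LYP-D3(BJ)/def2-SVP. The cyano group stands on C8. The bond to look at now is C8-C1, and in the optimised structures the share of its change in bond order that C8-C1 has made at the transition state of the cyano member, 37%, is smaller than that at the transition state of the hydrogen member, 45%. What about the other end of the diene? There the new bond is C9-O2, and the share of its change in bond order that C9-O2 has made at the transition state of the cyano member, 49%, is larger than that at the transition state of the hydrogen member, 39%. A sceptic also wants the mean of the pair. The mean share of their change in bond order that the two forming bonds have made at the transition state of the hydrogen member, 42%, and that at the transition state of the cyano member, 43%, are about the same. How evenly do the two bonds change? The synchronicity at the transition state of the hydrogen member, 0.92, is larger than that at the transition state of the cyano member, 0.85. Where on the path do the saddle points stand? The transition state is central in both members. And where does the step end, once the ring is shut? In the calculation, the reaction energy in electronic energy between the separate, relaxed molecules of the two sides at ωB97M-V/def2-TZVP//B3LYP-D3(BJ)/def2-SVP in the gas phase for the hydrogen member, -24.1 kcal/mol, is lower than that for the cyano member, -22.3 kcal/mol.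

Does the share of change at one forming bond go along with the barrier here?

In this pair the lower barrier in electronic energy above the separated molecules at ωB97M-V/def2-TZVP//B3LYP-D3(BJ)/def2-SVP in the gas phase goes with the larger share of its change in bond order that C9-O2 has made at the transition state.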